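I begin with the drawing: `C[c:3]1[cH:9][cH:4]c(=O)o[cH:8]1.Br[C:2]#[CH:7]>>C[C:3]1=[CH:9][C@H:4]2C(=O)O[C@@H:8]1[CH:7]=[C:2]2Br`. A methyl group sits on C3. C4 is bonded to the carbonyl carbon of the ring. C8 is bonded to the ring oxygen. On the other partner, bromine sits on C2 and a hydrogen on C7. Two bonds must form: C4-C2 and C8-C7. In the product, C9-C3 is drawn double and C2-C7 is drawn double as well.

As drawn, from left to right, this step is a Diels-Alder reaction of a 2-pyrone with an alkyne.

What barrier should I expect? The forecaster reasoned that the delocalized ring would give up some stabilization when interrupted. The forecaster thought that the methyl group should help somewhat. It judged that the bromine would activate the alkyne only mildly. It reasoned that an alkyne would be a poorer partner than a comparable alkene. The forecaster concluded that the barrier would be a bit above that of a simple diene with an alkene.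

And the overall energy? The forecaster reasoned that trading two pi bonds for two new sigma bonds would pay strongly. It expected part of that gain to be given back by the lost delocalization and the new bicyclic skeleton. It expected the step to run clearly downhill.

I need a convention before any energy. The level is ωB97M-V/def2-TZVP//B3LYP-D3(BJ)/def2-SVP in the gas phase and the energies are given in electronic energy, unless something else is named; a barrier is counted from the separated molecules.

I commit to the bare climb. The calculation gives a barrier in electronic energy above the separated molecules at ωB97M-V/def2-TZVP//B3LYP-D3(BJ)/def2-SVP in the gas phase that comes to 23.2 kcal/mol. On the height of the saddle point, the blind forecast of 27.0 kcal/mol for the barrier in electronic energy above the separated molecules at ωB97M-V/def2-TZVP//B3LYP-D3(BJ)/def2-SVP in the gas phase lies 3.8 kcal/mol over the calculated value.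

Now I walk through the kinds of energy. Zero-point energy comes in, and I write down a barrier in electronic energy with zero-point energy above the separated molecules at ωB97M-V/def2-TZVP//B3LYP-D3(BJ)/def2-SVP in the gas phase that comes to 23.6 kcal/mol. Enthalpy is my next stop, with a barrier in enthalpy above the separated molecules at ωB97M-V/def2-TZVP//B3LYP-D3(BJ)/def2-SVP in the gas phase that comes to 23.1 kcal/mol. Then I turn to free energy and get a barrier in free energy (harmonic, 1 atm) above the separated molecules at ωB97M-V/def2-TZVP//B3LYP-D3(BJ)/def2-SVP in the gas phase that comes to 34.6 kcal/mol. Going from electronic energy to free energy (harmonic, 1 atm) at B3LYP-D3(BJ)/def2-SVP in the gas phase raises the barrier, counted from the separated molecules, by 11.4 kcal/mol. Treating the low modes after Grimme leaves me with a barrier in free energy (low modes after Grimme, 1 atm) above the separated molecules at ωB97M-V/def2-TZVP//B3LYP-D3(BJ)/def2-SVP in the gas phase that comes to 35.2 kcal/mol.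

One more choice remains. For dissolved species, the standard state of a free energy is the fixed reference concentration at which each species is counted. Moving to the molar standard state with harmonic modes, I read a barrier in free energy (harmonic, 1 M) above the separated molecules at ωB97M-V/def2-TZVP//B3LYP-D3(BJ)/def2-SVP in the gas phase that comes to 32.7 kcal/mol. With the low modes after Grimme on that same standard state, I land on a barrier in free energy (low modes after Grimme, 1 M) above the separated molecules at ωB97M-V/def2-TZVP//B3LYP-D3(BJ)/def2-SVP in the gas phase that comes to 33.3 kcal/mol.

Now I follow the step to its end. The path yields a reaction energy of -40.4 kcal/mol in electronic energy between the minima at the two ends of the path at B3LYP-D3(BJ)/def2-SVP in the gas phase. The path also yields a reaction energy of -43.6 kcal/mol in electronic energy between the minima at the two ends of the path at ωB97M-V/def2-TZVP//B3LYP-D3(BJ)/def2-SVP in the gas phase. The separate molecules give a reaction energy of -46.7 kcal/mol in electronic energy between the separate, relaxed molecules of the two sides at ωB97M-V/def2-TZVP//B3LYP-D3(BJ)/def2-SVP in the gas phase. The blind forecast of -29.0 kcal/mol for the reaction energy in electronic energy between the separate, relaxed molecules of the two sides at ωB97M-V/def2-TZVP//B3LYP-D3(BJ)/def2-SVP in the gas phase lies 17.7 kcal/mol over the calculated value.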